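Start with the bonds to be made and broken, as the drawn reaction has them: `Br/[CH:4]=[CH:1]/[CH:3]=[CH2:5].O=C(C(F)(F)F)[C:6]1=[CH:9]CCC1>>O=C(C(F)(F)F)[C@:6]12CCC[C@H:9]1[CH2:5][CH:3]=[CH:1][C@H:4]2Br`. Two bonds have to be made: C5-C9 forms and C4-C6 forms. Nothing has to be cut outright. C5-C3, C1-C4 and C9-C6 each drop to a single bond, and C3-C1 rises to a double bond.

Anyone planning a route also looks at what comes along with those changes. The bromine stays on C4, and C6 keeps its carbonyl group with the trifluoromethyl group behind it. In `O=C(C(F)(F)F)[C@:6]12CCC[C@H:9]1[CH2:5][CH:3]=[CH:1][C@H:4]2Br` those two substituents stand on neighbouring ring carbons, C4 and C6, of a new six-membered ring, and that ring shares C6 and C9 with the five-membered ring that `O=C([C:6]1=[CH:9]CCC1)C(F)(F)F` brought along. The drawing of the product carries three stereocentres, at C4, C6 and C9.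

As drawn, from left to right, this step is a Diels-Alder reaction. The ring that holds the reacting double bond sits under the diene's two inner atoms, and the group on that ring's reacting carbon points away from them.

The next thing to know is what this step costs. The saddle point and the minima on both sides were optimised at B3LYP-D3(BJ)/def2-SVP, and each further level below is a single point on those structures. How high is the barrier? How much energy separates the two sides? And how far apart do the answers lie when the level is changed?

Unless the sentence names something else, read every energy as electronic energy at B3LYP-D3(BJ)/def2-SVP in the gas phase and every barrier as measured from the separated molecules. The calculation gives this step a barrier that comes to 9.1 kcal/mol above the separated molecules, in electronic energy at B3LYP-D3(BJ)/def2-SVP in the gas phase. For the whole step it returns a reaction energy that comes to -39.1 kcal/mol between the separate, relaxed molecules of the two sides, in electronic energy at B3LYP-D3(BJ)/def2-SVP in the gas phase.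

Four further levels remain. I take them by name, one functional after another, with the two levels that share a basis set at the end.

Begin with B3LYP/6-31G(d), whose basis set differs from the geometry's own. Single points on those geometries return a barrier that comes to 22.6 kcal/mol above the separated molecules, in electronic energy at B3LYP/6-31G(d)//B3LYP-D3(BJ)/def2-SVP in the gas phase. For the two sides they yield a reaction energy that comes to -23.8 kcal/mol between the separate, relaxed molecules of the two sides, in electronic energy at B3LYP/6-31G(d)//B3LYP-D3(BJ)/def2-SVP in the gas phase. From B3LYP-D3(BJ)/def2-SVP to B3LYP/6-31G(d)//B3LYP-D3(BJ)/def2-SVP the barrier, counted from the separated molecules, rises by 13.5 kcal/mol; both barriers are in electronic energy in the gas phase.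

Then comes PBE0-D3(BJ)/def2-SVP, which keeps the basis set of the geometry's own level and brings another functional. Here single points on the same geometries yield a barrier that comes to 7.8 kcal/mol above the separated molecules, in electronic energy at PBE0-D3(BJ)/def2-SVP//B3LYP-D3(BJ)/def2-SVP in the gas phase. The two sides stand at a reaction energy that comes to -47.8 kcal/mol between the separate, relaxed molecules of the two sides, in electronic energy at PBE0-D3(BJ)/def2-SVP//B3LYP-D3(BJ)/def2-SVP in the gas phase. From B3LYP-D3(BJ)/def2-SVP to PBE0-D3(BJ)/def2-SVP//B3LYP-D3(BJ)/def2-SVP the barrier, counted from the separated molecules, falls by 1.3 kcal/mol; both barriers are in electronic energy in the gas phase.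

The last two levels share a basis set with each other, and each has its own functional. Single points at M06-2X/def2-TZVP on the same geometries return a barrier that comes to 17.3 kcal/mol above the separated molecules, in electronic energy at M06-2X/def2-TZVP//B3LYP-D3(BJ)/def2-SVP in the gas phase. Its figure for the two sides is a reaction energy that comes to -36.3 kcal/mol between the separate, relaxed molecules of the two sides, in electronic energy at M06-2X/def2-TZVP//B3LYP-D3(BJ)/def2-SVP in the gas phase. From B3LYP-D3(BJ)/def2-SVP to M06-2X/def2-TZVP//B3LYP-D3(BJ)/def2-SVP the barrier, counted from the separated molecules, rises by 8.2 kcal/mol; both barriers are in electronic energy in the gas phase.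

That leaves ωB97X-D/def2-TZVP, where single points on those geometries yield a barrier that comes to 18.1 kcal/mol above the separated molecules, in electronic energy at ωB97X-D/def2-TZVP//B3LYP-D3(BJ)/def2-SVP in the gas phase. Its figure for the two sides is a reaction energy that comes to -36.3 kcal/mol between the separate, relaxed molecules of the two sides, in electronic energy at ωB97X-D/def2-TZVP//B3LYP-D3(BJ)/def2-SVP in the gas phase. From B3LYP-D3(BJ)/def2-SVP to ωB97X-D/def2-TZVP//B3LYP-D3(BJ)/def2-SVP the barrier, counted from the separated molecules, rises by 9.0 kcal/mol; both barriers are in electronic energy in the gas phase.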